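`Br[C:9]#[N+:6][O-:4].CCS(=O)(=O)[C:1]#[N:3]`

I have to make two bonds, C9-N3 and O4-C1, in `Br[C:9]#[N+:6][O-:4].CCS(=O)(=O)[C:1]#[N:3]>>CCS(=O)(=O)[c:1]1[o:4][n:6][c:9](Br)[n:3]1`. I look for what breaks. The sequence of atoms is the place to start. C9 carries the bromine and is bonded to N6, and N6 carries O4. C1 carries the ethylsulfonyl group and is bonded to N3. So O4 must reach C1, and N3 must reach C9. The new ring has five atoms: C1, O4, N6, C9 and N3. The atoms of N6-O4, C9-N6 and N3-C1 stay joined in that ring. On the left, N6 bears a formal plus and O4 a formal minus. On the right, both formal charges are gone. I name the step now.

The step drawn here, read from left to right, is a 1,3-dipolar cycloaddition of a nitrile oxide to a nitrile.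

Now the open questions. How high is the saddle point? Is that one number or several? What happens to it when the method is swapped over the same structures? What happens when a continuum solvent surrounds them? I settle the convention next.

The level is ωB97M-V/def2-TZVP//B3LYP-D3(BJ)/def2-SVP in the gas phase and the energies are given in electronic energy, unless something else is named; a barrier is counted from the separated molecules. For this saddle point the calculation finds an 8.8 kcal/mol barrier in electronic energy above the separated molecules at ωB97M-V/def2-TZVP//B3LYP-D3(BJ)/def2-SVP in the gas phase.

I hold the geometries still and swap the method. Keeping the structures of the saddle point and of the minima on both sides as B3LYP-D3(BJ)/def2-SVP gave them, the barrier in electronic energy above the separated molecules in the gas phase is 4.2 kcal/mol at B3LYP-D3(BJ)/def2-SVP, 8.0 kcal/mol at B3LYP/6-31G(d), 7.8 kcal/mol at M06-2X/6-31G(d), 4.9 kcal/mol at PBE0-D3(BJ)/def2-SVP and 8.8 kcal/mol at ωB97M-V/def2-TZVP. Each entry can also be set against the level that made the geometries. I take the three remaining methods in turn. Going from B3LYP-D3(BJ)/def2-SVP to B3LYP/6-31G(d)//B3LYP-D3(BJ)/def2-SVP, in electronic energy in the gas phase, raises the barrier, counted from the separated molecules, by 3.8 kcal/mol. The next method is close kin in its basis. Going from B3LYP-D3(BJ)/def2-SVP to M06-2X/6-31G(d)//B3LYP-D3(BJ)/def2-SVP, in electronic energy in the gas phase, raises the barrier, counted from the separated molecules, by 3.6 kcal/mol. Then the third. Going from B3LYP-D3(BJ)/def2-SVP to PBE0-D3(BJ)/def2-SVP//B3LYP-D3(BJ)/def2-SVP, in electronic energy in the gas phase, moves the barrier, counted from the separated molecules, by 0.7 kcal/mol, which counts as about the same.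

The medium is my last variable. I have two solvents, with two continuum models for each. I begin with the first solvent. Going from the gas phase to a conductor-like polarizable continuum model of acetonitrile at B3LYP-D3(BJ)/def2-SVP, in electronic energy, raises the barrier, counted from the separated molecules, by 3.6 kcal/mol. Its second model comes next. Going from the gas phase to the SMD (solvation model based on density) continuum model of acetonitrile at B3LYP-D3(BJ)/def2-SVP, in electronic energy, raises the barrier, counted from the separated molecules, by 2.6 kcal/mol. I move on to the other solvent. Going from the gas phase to a conductor-like polarizable continuum model of toluene at B3LYP-D3(BJ)/def2-SVP, in electronic energy, raises the barrier, counted from the separated molecules, by 2.0 kcal/mol. Again, the second model. Going from the gas phase to the SMD (solvation model based on density) continuum model of toluene at B3LYP-D3(BJ)/def2-SVP, in electronic energy, raises the barrier, counted from the separated molecules, by 1.3 kcal/mol.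

That leaves the place where the step leads, the closed ring. The step has a -52.3 kcal/mol reaction energy in electronic energy between the minima at the two ends of the path at B3LYP-D3(BJ)/def2-SVP in the gas phase. It shows a -58.5 kcal/mol reaction energy in electronic energy between the minima at the two ends of the path at ωB97M-V/def2-TZVP//B3LYP-D3(BJ)/def2-SVP in the gas phase.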